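`C#[C:9][CH2:8][C:2](N)(O)[C:5](=O)O`

C5-C9 forms, while C2-C5 and C8-C9 break. That is what turning `C#[C:9][CH2:8][C:2](N)(O)[C:5](=O)O` into `N[C:2](O)=[CH2:8]` and `C#[C:9][C:5](=O)O` asks for. In the same step C2-C8 rises to a double bond. Reading the drawing, C2 carries the amino group, the hydroxyl group and the acid carbon C5. Its neighbour C8 is a methylene that holds the alkyne carbon C9. The acid group has to leave C2 and land on C9, and C9 has to let go of C8. The four reacting carbons, C2, C5, C9 and C8, close a ring of four atoms at the transition state.

How stretched are the old bonds there, and how close has the new one come? For reference, the starting structure has C2-C5 at 1.55 Å at the reactant end of the path and C8-C9 at 1.46 Å. The optimised saddle point shows lengths of 1.61 Å for C5-C9 and 1.80 Å for C2-C5 and 1.86 Å for C8-C9 at the transition state.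

How much bonding do these distances carry? Here charges are IAO charges and bond orders are Wiberg bond orders in the IAO basis. In these terms C5-C9 stands at 72% of its change in bond order at the transition state, and C2-C5 stands at 37% of its change in bond order. For the third bond, C8-C9 stands at 53% of its change in bond order. The carbon pair that ends as the alkene has a C2-C8 bond order of 1.11.

Do the changes come in separate phases? The computed path says that along the path the bonds change in one stage. Within it, along the path C5-C9 changes before C2-C5. As for where the saddle point lies between the two ends, this is a central transition state.

What does all this cost? For the energies, energies are given in electronic energy at B3LYP-D3(BJ)/def2-SVP in the gas phase, unless something else is named, and a barrier is counted from the minimum at the reactant end of the path. Passing through the four-atom ring takes a barrier in electronic energy above the minimum at the reactant end of the path at B3LYP-D3(BJ)/def2-SVP in the gas phase that comes to 99.1 kcal/mol. The two fragments are reached with a reaction energy in electronic energy between the minima at the two ends of the path at B3LYP-D3(BJ)/def2-SVP in the gas phase that comes to 8.3 kcal/mol.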